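Begin with the drawing, which is all anyone has at the outset: `COC(OC)c1cc[c:1]([O:7][C:5](SC)=[S:8])cc1>>COC(OC)c1cc[c:1]([S:8][C:5](SC)=[O:7])cc1`. C1 is a carbon of a benzene ring. At the opposite carbon of that ring sits a carbon carrying two methoxy groups and a hydrogen. On C1 stands O7, and O7 is bonded to C5. C5 carries a methylthio group and, through a double bond, S8. On the product side the ring carbon bears sulfur, and C5 bears oxygen through a double bond, with the methylthio group still in place.

As drawn, from left to right, this step is a 1,3 shift of an aryl group from oxygen to sulfur in O-aryl thiono compounds.

Reading the two sides against each other, C1-S8 forms and C1-O7 breaks. O7-C5 rises to a double bond, and C5-S8 drops to a single bond. The remote carbon with its two methoxy groups keeps its bonds as drawn. That much is bookkeeping, and it says nothing about the route. A careful reader wants to establish what lies between the two ends, what the reacting atoms look like at the top of the path, what happens to the charges on oxygen and sulfur, and what the whole change costs.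

Is there an intermediate on the way, with the ring parted from oxygen and still unattached to sulfur? The path has a single stage. The structure to examine is the transition state. How stretched is the old bond, and how close has sulfur come? For reference, the reactant has a C1-O7 distance of 1.40 Å at the reactant end of the path, and the product has a C1-S8 distance of 1.78 Å at the product end of the path. The optimised transition state has 2.32 Å for C1-S8 and 1.87 Å for C1-O7 at the transition state.

Distances alone leave the extent of bonding open, and a sceptic asks for a second measure. By bond order is meant the Wiberg bond order in the IAO basis, by charge the IAO charge, at B3LYP-D3(BJ)/def2-SVP. The saddle-point structure carries C1-S8 with a bond order of 0.52 at the transition state and C1-O7 with a bond order of 0.42. How much of the journey do those values represent? C1-S8 has covered 51% of the way to its product bond order, and C1-O7 has covered 56% of the way to its product bond order. And the pair as a whole? The two forming and breaking bonds have made 53% of their change in bond order on average. The two bonds around C5 also need checking, and the same structure has O7-C5 with a bond order of 1.43 and C5-S8 with a bond order of 1.33. Where between reactant and product does this structure lie? The transition state is central.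

What happens to the charges on the two atoms that trade roles? O7 starts with a charge of -0.29 e on O7 at the reactant end of the path and reaches a charge of -0.37 e on O7 at the transition state. S8 starts with a charge of -0.15 e on S8 at the reactant end of the path and reaches a charge of -0.05 e on S8 at the transition state.

Only now comes the question of height. Here the level is ωB97M-V/def2-TZVP//B3LYP-D3(BJ)/def2-SVP in the gas phase, energies are told in enthalpy and a barrier is measured from the minimum at the reactant end of the path, save where something else is named. How much does the step demand? The calculation assigns it a barrier that comes to 40.1 kcal/mol in enthalpy above the minimum at the reactant end of the path at ωB97M-V/def2-TZVP//B3LYP-D3(BJ)/def2-SVP in the gas phase. And where does the step end? The path closes with a reaction energy of -14.9 kcal/mol in enthalpy between the minima at the two ends of the path at ωB97M-V/def2-TZVP//B3LYP-D3(BJ)/def2-SVP in the gas phase.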